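The question: what changes in the step `n1c([c:5]c(nc1SC1CCCC1)[C@H](c1cccc2c1cccc2)CC)OC[CH:8]=[CH2:2]>>c1c(c2ccccc2cc1)[C@@H](c1nc(SC2CCCC2)nc2[c:5]1[C@@H:8](CO2)[CH2:2])CC`, and how high is its barrier?

One bond has to form, C8-C5, and as drawn none breaks. C2-C8 falls to a single bond. C5 is the ring carbon of the pyrimidine that carries the radical and bears no hydrogen. One neighbour of C5 holds the allyl oxygen. The other neighbour holds a stereogenic carbon with an ethyl and a naphthyl group. A cyclopentylthio group stands on the carbon between the two ring nitrogens. C8 is the inner alkene carbon of the allyl group, bonded to C2 and to the methylene next to oxygen. In the product that methylene and the oxygen belong to the new ring, and C2 is an exocyclic methylene radical. The step is an attack of an aryl radical on an allyl group that makes a five-membered ring.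

Three questions are open. How long is C2-C8 in the reactant? How long are the two bonds at the transition state? And what are the energies?

The optimised reactant has C2-C8 of length 1.32 Å at the start of the path. The calculation locates the transition state with a C8-C5 distance of 2.27 Å at the transition state and C2-C8 measuring 1.35 Å at the transition state. The computed product has C8-C5 of length 1.52 Å at the product end of the path and C2-C8 measuring 1.48 Å at the product end of the path.

For the energies, barriers count from the path's first minimum, as gas-phase electronic energy. Behind the energies and structures stands the neural network potential OrbMol v2.

How high is the climb? The computation gives a 2.9 kcal/mol barrier. And where does the step come out? The computed step has a reaction energy of -31.7 kcal/mol from the first minimum to the last. The path began from a single starting conformer. The potential stands in for ωB97M-V with def2-TZVPD.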